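I start from the drawing: `C[Se:1]c1cccc(Cl)c1.C1CC1[C:5](=[O:6])[O:9][OH:4]>>C[Se@:1](c1cccc(Cl)c1)=[O:4].C1CC1[C:5]([OH:6])=[O:9]`. Se1 carries a methyl group and a chlorophenyl ring, with the chlorine meta to Se1. Se1 has no bond to oxygen yet. On the other side, O4 is the terminal oxygen of the peracid group. O4 holds H4 and is bonded to O9. O9 sits on C5, and C5 also carries O6 as its carbonyl oxygen and a cyclopropyl ring.

Now the bonds. Se1-O4 forms and H4-O6 forms. O4-H4 breaks and O4-O9 breaks. That makes two bonds formed and two broken. In the drawn products O9-C5 rises to a double bond and C5-O6 drops to a single bond, so the carbonyl role passes from O6 to O9.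

As drawn, from left to right, this step is an oxidation of a selenide to the selenoxide by a peracid.

This step has one saddle point, and I want to pin down what its barrier means. How high is it? Where does it stand in each kind of energy? Where does it stand at each level on the same geometries?

I need a convention before any energy. The level is ωB97M-V/def2-TZVP//B3LYP-D3(BJ)/def2-SVP in the gas phase, the energies are given in electronic energy and a barrier is counted from the complex of the two partners, unless something else is named. The calculation finds a 22.7 kcal/mol barrier at ωB97M-V/def2-TZVP//B3LYP-D3(BJ)/def2-SVP in the gas phase, in electronic energy, above the complex of the two partners. I take that as my baseline and walk through the kinds of energy.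

Zero-point energy comes in next, and I now have a 21.5 kcal/mol barrier at ωB97M-V/def2-TZVP//B3LYP-D3(BJ)/def2-SVP in the gas phase, in electronic energy with zero-point energy, above the complex of the two partners. For enthalpy I write down a 21.2 kcal/mol barrier at ωB97M-V/def2-TZVP//B3LYP-D3(BJ)/def2-SVP in the gas phase, in enthalpy, above the complex of the two partners. For free energy I note a 21.3 kcal/mol barrier at ωB97M-V/def2-TZVP//B3LYP-D3(BJ)/def2-SVP in the gas phase, in free energy (harmonic, 1 atm), above the complex of the two partners.

The treatment after Grimme places each vibration's entropy between that of a harmonic oscillator and that of a free rotor, closer to the rotor the softer the vibration, while zero-point energy and enthalpy stay harmonic. With that treatment I have a 21.4 kcal/mol barrier at ωB97M-V/def2-TZVP//B3LYP-D3(BJ)/def2-SVP in the gas phase, in free energy (low modes after Grimme, 1 atm), above the complex of the two partners.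

The standard state is the last change of kind. With harmonic modes I note a 21.3 kcal/mol barrier at ωB97M-V/def2-TZVP//B3LYP-D3(BJ)/def2-SVP in the gas phase, in free energy (harmonic, 1 M), above the complex of the two partners. With the Grimme treatment I note a 21.4 kcal/mol barrier at ωB97M-V/def2-TZVP//B3LYP-D3(BJ)/def2-SVP in the gas phase, in free energy (low modes after Grimme, 1 M), above the complex of the two partners.

Now I hold the geometries still and change the level. On the geometries optimised at B3LYP-D3(BJ)/def2-SVP, the saddle point's and those of the minima on both sides, the barrier in electronic energy above the complex of the two partners in the gas phase comes to 14.6 kcal/mol at B3LYP-D3(BJ)/def2-SVP, 12.0 kcal/mol at B3LYP-D3(BJ)/def2-TZVP, 25.9 kcal/mol at M06-2X/def2-TZVP, 21.8 kcal/mol at ωB97X-D/def2-TZVP and 22.7 kcal/mol at ωB97M-V/def2-TZVP.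

I take the shifts one at a time. To begin, set against B3LYP-D3(BJ)/def2-SVP, B3LYP-D3(BJ)/def2-TZVP//B3LYP-D3(BJ)/def2-SVP lowers the barrier, counted from the complex of the two partners, by 2.6 kcal/mol; both barriers are in electronic energy in the gas phase. Next, set against B3LYP-D3(BJ)/def2-SVP, ωB97X-D/def2-TZVP//B3LYP-D3(BJ)/def2-SVP raises the barrier, counted from the complex of the two partners, by 7.2 kcal/mol; both barriers are in electronic energy in the gas phase. Last, set against B3LYP-D3(BJ)/def2-SVP, M06-2X/def2-TZVP//B3LYP-D3(BJ)/def2-SVP raises the barrier, counted from the complex of the two partners, by 11.3 kcal/mol; both barriers are in electronic energy in the gas phase.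

Where does the step lead?

The step has a -32.6 kcal/mol reaction energy at B3LYP-D3(BJ)/def2-SVP in the gas phase, in electronic energy, between the minima at the two ends of the path. It also has a -35.3 kcal/mol reaction energy at ωB97M-V/def2-TZVP//B3LYP-D3(BJ)/def2-SVP in the gas phase, in electronic energy, between the minima at the two ends of the path.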